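`N#Cc1ccc(C[CH2:6][C:8](=O)[CH:2]=[N+:9]=[N-:7])cc1`

The bonds C6-C2, C6-C8 and C2-N9 are the ones to be made and broken in `N#Cc1ccc(C[CH2:6][C:8](=O)[CH:2]=[N+:9]=[N-:7])cc1>>N#Cc1ccc(C[CH2:6][CH:2]=[C:8]=O)cc1.[N:9]#[N:7]`. As drawn, from left to right, this step is a Wolff rearrangement. The reactant `N#Cc1ccc(C[CH2:6][C:8](=O)[CH:2]=[N+:9]=[N-:7])cc1` is an alpha-diazo ketone. Its benzene ring is para-disubstituted: one ring carbon bears a cyano group, and the opposite ring carbon bears a chain of two methylene groups. The second methylene of that chain is C6, which is bonded to the carbonyl carbon C8. C8 has three neighbours: C6, the carbonyl oxygen and C2. C2 bears one hydrogen and the diazo group. It is doubly bonded to N9, which carries the formal positive charge, and N9 is doubly bonded to the terminal atom N7, which carries the formal negative charge. The cyano group, the ring and the benzylic methylene stand unchanged on both sides of the reaction as drawn. One molecule gives two, and the drawn change is confined to C6, C8, C2, N9 and N7. C6-C8 breaks, and C2-N9 breaks, so the two nitrogen atoms leave as `[N:9]#[N:7]`, in which N9-N7 is a triple bond and neither atom carries a formal charge. C6-C2 is the new bond, so the methylene C6 is attached to C2 in the product. That product, `N#Cc1ccc(C[CH2:6][CH:2]=[C:8]=O)cc1`, is a ketene: C8-C2 rises to a double bond, C8 bears its oxygen and C2, and C2 bears C6 and one hydrogen. Geometries from B3LYP-D3(BJ)/def2-SVP; on them electronic energies in the gas phase, barriers from the reactant at its lowest located minimum. At B3LYP/def2-SVP this step's barrier is 44.6 kcal/mol, at B3LYP-D3(BJ)/def2-SVP 43.9 kcal/mol: a move by -0.7 kcal/mol. The class's own record, 97 steps computed alike: a median move of 0.0 kcal/mol, eight of ten from -0.7 kcal/mol to +0.8 kcal/mol: this step lies at the lower edge of that span. A small median move, 0.0 kcal/mol: on a next step of this class computed alike allow for 0.8 kcal/mol around the barrier at B3LYP/def2-SVP with the median added: so near the sum came to the barrier at B3LYP-D3(BJ)/def2-SVP in eight of ten or more of these steps. For this step the sum is 44.6 kcal/mol and the barrier at B3LYP-D3(BJ)/def2-SVP 43.9 kcal/mol: 0.7 kcal/mol apart, within the allowance. On the same geometries the more reliable ωB97M-V/def2-TZVP gives this step a barrier of 33.5 kcal/mol.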